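Seeing the two structures, the forecaster thought of the sulfur and of the carbon that carries the bromine. The reaction as drawn is `CC(=O)OCC[S:5]C.C=C[CH2:7][Br:1]>>C=C[CH2:7][S@@+:5](C)CCOC(C)=O.[Br-:1]`. The step drawn here, read from left to right, is a bimolecular alkylation of a sulfide by an alkyl halide to a sulfonium salt. Partner A is `C[S:5]CCOC(C)=O`, which bears S5, and partner B is `C=C[CH2:7][Br:1]`, which bears Br1 and C7. In partner A, S5 carries a methyl group and a two-carbon chain that ends in the ester group. In partner B, C7 is bonded to Br1 and to a vinyl group. On the right of the arrow, S5 is bonded to three carbons and bears a formal positive charge, and Br1 stands alone as bromide. S5-C7 forms in this step and C7-Br1 breaks.

How good is the attacker at S5? The forecaster judged the sulfide sulfur to be a soft and moderately good nucleophile. It reasoned that the two unbranched arms would leave S5 open to approach. It thought that the ester-bearing chain would slightly dull the nucleophile.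

And the carbon under attack? The forecaster pictured C7 being approached from the back side. It thought this electrophile ideal for such an attack. The neighbouring vinyl group was expected to stabilise the transition state by conjugating with the developing p-type orbital at the trigonal carbon. Bromide was thought to be a good leaving group, and its departing negative charge was expected to be well accommodated by the polar continuum.

How high would the barrier be? Neutral partners should give an ion pair, with charge separating along the path. The forecaster reasoned that the polar medium would lower the barrier considerably compared with the gas phase. It concluded with one committed figure for the barrier above the complex of the two partners.

What would the transition state look like? The carbon-bromine bond should be stretched beyond its normal length, and the forming sulfur-carbon bond should still be long. The forecaster guessed one length for each of them. The forecaster concluded that the transition state would be central.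

Now to the calculation. What separates the two ends of the path? A transition state stands there, with a single imaginary frequency of 255i cm-1. Both changing bonds take part in the motion of this mode. S5-C7 makes up 52% of the stretching of the two forming and breaking bonds in the imaginary mode, and C7-Br1 makes up 48% of the stretching of the two forming and breaking bonds in the imaginary mode. Along the path the bonds change in one stage.

How far has the carbon-bromine bond stretched? The path opens with C7-Br1 at 2.01 Å at the reactant end of the path, and the saddle point has C7-Br1 at 2.62 Å at the transition state. The forecast of 2.50 Å for C7-Br1 came out 0.12 Å too short, which counts as a hit.

And the sulfur-carbon bond? The optimised structure has S5-C7 at 2.64 Å. The forecast of 2.45 Å for S5-C7 came out 0.19 Å too short. The path closes in the sulfonium ion with S5-C7 at 1.85 Å at the product end of the path.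

Lengths are one measure, and bond orders are another. The bond orders are of Wiberg's kind, in the IAO basis and the charges are IAO charges, at B3LYP-D3(BJ)/ma-def2-SVP (with p functions on hydrogen). How far have the two bonds come at the saddle point? On this measure the structure has a bond order of 0.29 for S5-C7 at the transition state and a bond order of 0.37 for C7-Br1. S5-C7 has made 30% of its change in bond order, and C7-Br1 has made 60% of its change in bond order. On average the two forming and breaking bonds stand at 45% of their change in bond order. The blind forecast that the transition state would be central holds: the transition state is central.

Where does charge move between the two ends of the path? The sulfur side shows 0.03 e on S5 at the reactant end of the path and 0.24 e on S5 at the transition state. The carbon under attack has -0.25 e on C7 at the reactant end of the path and -0.13 e on C7 at the transition state. The bromine side shows -0.14 e on Br1 at the reactant end of the path and -0.66 e on Br1 at the transition state. Counted by whole molecules, partner A has given up 0.27 e of charge at the transition state, and partner B has taken up 0.27 e of charge at the transition state.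

What does the step cost in energy? The level is M06-2X/def2-TZVP//B3LYP-D3(BJ)/ma-def2-SVP (with p functions on hydrogen) in a conductor-like polarizable continuum model of acetonitrile and the energies are given in electronic energy, unless something else is named; a barrier is counted from the complex of the two partners; the geometries were optimised in that medium too.

Which pair of frontier orbitals stands closer in energy? The gap from the HOMO of partner B to the LUMO of partner A at B3LYP-D3(BJ)/ma-def2-SVP (with p functions on hydrogen), 7.2 eV, is larger than the gap from the HOMO of partner A to the LUMO of partner B at B3LYP-D3(BJ)/ma-def2-SVP (with p functions on hydrogen), 5.0 eV.

Which partner pays for reaching the shape of the saddle point? The electronic distortion energy of partner A at B3LYP-D3(BJ)/ma-def2-SVP (with p functions on hydrogen) in a conductor-like polarizable continuum model of acetonitrile, 1.6 kcal/mol, is smaller than that of partner B, 15.6 kcal/mol. Against that cost stands an electronic interaction energy of -12.4 kcal/mol between the two distorted partners at the transition state at B3LYP-D3(BJ)/ma-def2-SVP (with p functions on hydrogen) in a conductor-like polarizable continuum model of acetonitrile.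

How do the two ends of the path lie to each other? The calculation arrives at a reaction energy in electronic energy between the minima at the two ends of the path at M06-2X/def2-TZVP//B3LYP-D3(BJ)/ma-def2-SVP (with p functions on hydrogen) in a conductor-like polarizable continuum model of acetonitrile that comes to -7.9 kcal/mol.

And the height of the saddle? The climb comes out as a barrier in electronic energy above the separated molecules at B3LYP-D3(BJ)/ma-def2-SVP (with p functions on hydrogen) in a conductor-like polarizable continuum model of acetonitrile that comes to 4.9 kcal/mol. Next stands a barrier in electronic energy above the complex of the two partners at M06-2X/def2-TZVP//B3LYP-D3(BJ)/ma-def2-SVP (with p functions on hydrogen) in a conductor-like polarizable continuum model of acetonitrile that comes to 16.1 kcal/mol. The blind forecast of 18.0 kcal/mol for the barrier in electronic energy above the complex of the two partners at M06-2X/def2-TZVP//B3LYP-D3(BJ)/ma-def2-SVP (with p functions on hydrogen) in a conductor-like polarizable continuum model of acetonitrile came out 1.9 kcal/mol too high, which counts as a hit.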